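What exactly changes at each atom of this ring when the step is read from left to right?

Start with what the drawing shows: `C[N:9]1[C:7](=[O:4])[C:2](=O)[C:5](Cl)=[C:1]1c1ccc(F)cc1>>C/[N:9]=[C:1](\c1ccc(F)cc1)[C:5](Cl)=[C:2]=O.[C-:7]#[O+:4]`.

As drawn, from left to right, this step is a loss of carbon monoxide from a pyrrole-2,3-dione to an imidoylketene.

The left side is one molecule with a five-membered ring. N9 is the ring nitrogen, and it carries a methyl group. Its neighbour C7 is a carbonyl carbon with O4 as its oxygen. C2, next along the ring, is a carbonyl carbon as well, and these two carbonyl groups are directly bonded to each other. C5 carries the chlorine atom and is joined to C1 by a double bond. C1 closes the ring back to N9 and carries a phenyl ring whose fluorine stands para to C1.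

The right side is two separate molecules. One is the imidoylketene, an open chain in which N9 is joined to C1 by a double bond, C1 to C5 by a single bond, and C5 to C2 by a double bond, with the carbonyl oxygen at the end of the chain on C2. The other is carbon monoxide, made up of C7 and O4 alone, with the formal negative charge on C7 and the formal positive charge on O4.

Two bonds break: N9-C7 and C7-C2. No pair of atoms that was unbonded on the left is bonded on the right. N9-C1 rises to a double bond, C2-C5 rises to a double bond, and C5-C1 drops to a single bond. C7-O4, a double bond on the left, is a triple bond on the right.

Electronic energies in the gas phase are used throughout; each reaction energy is taken between the separate, relaxed molecules of the two sides; the two levels differ in how the energy is computed, not in the structures: the geometries are those of B3LYP-D3(BJ)/def2-SVP.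

The reaction energy of this step is 42.7 kcal/mol at B3LYP/def2-SVP, 46.8 kcal/mol at B3LYP-D3(BJ)/def2-SVP: the reaction energy shifts by +4.1 kcal/mol.

Among the 226 steps counted for this class, the median shift is +3.9 kcal/mol and eight of ten fall between +3.4 kcal/mol and +4.2 kcal/mol; this step is among those counted and lies inside that span.

On a further step of the class, add 3.9 kcal/mol to its reaction energy at B3LYP/def2-SVP to estimate the one at B3LYP-D3(BJ)/def2-SVP, give or take 0.5 kcal/mol, that span's farthest reach from its median; the margin tells how well the one level can stand in for the other in this class, not how accurate either is.

For this step the rule yields 42.7 kcal/mol plus 3.9 kcal/mol, that is 46.6 kcal/mol, where B3LYP-D3(BJ)/def2-SVP gives 46.8 kcal/mol, 0.2 kcal/mol away, inside the margin. On the same geometries the more reliable ωB97M-V/def2-TZVP gives this step a reaction energy of +36.3 kcal/mol.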